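`C[CH2:7]C.N[NH:4][CH:1]=O`

Look at what sits on the reacting atoms before anything else. On one side you have propane: its central carbon, C7, carries two methyl groups and the hydrogen H7. On the other side you have formylhydrazine: its nitrogen N4 carries an amino group and the formyl carbon C1, and C1 is double-bonded to an oxygen. Here is the reaction as drawn: `C[CH2:7]C.N[NH:4][CH:1]=O>>C[CH:7](C)[CH:1]=O.N[NH2:4]`.

Which bonds must change? Compare the two sides and you can count them. Two bonds form, C7-C1 and H7-N4. Two bonds break, C7-H7 and N4-C1. So H7 moves from C7 to N4, and the formyl carbon C1 moves from N4 to C7. At the transition state the reacting atoms C7, H7, N4 and C1 form a ring of four atoms.

What would you say from the structures alone? The forecaster reasoned that poor orbital overlap in a four-centre ring and an unassisted cleavage of the alkane's carbon-hydrogen bond would set the height of the barrier. The forecaster judged the overall energy balance to be roughly neutral, and it expected a central transition state. The forecaster reasoned that the light hydrogen should move first because it would already be polarised toward N4, mistaking this amide-type nitrogen for the basic one, which in formylhydrazine is the amino nitrogen. C7-H7 would then change before C7-C1, and C7-C1 would form as the formyl group completes its swing. Such uneven motion should give a path in two stages, with a single transition state separating a hydrogen-transfer stage from a carbon-transfer stage.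

Now for the path itself, walked from the reactant end toward the product end. What follows is electronic energy at B3LYP-D3(BJ)/def2-SVP in the gas phase wherever nothing else is named, with each barrier counted from the complex of the two partners. The bond orders are of Wiberg's kind, in the IAO basis and the charges are IAO charges. Your eye belongs on the four bonds of the ring and on the energy beside them. Take a point on the climb. In the calculation, at 26% of the stretch of the path in which the bonds change the electronic energy at B3LYP-D3(BJ)/def2-SVP in the gas phase is 58.6 kcal/mol above the complex of the two partners, with C7-C1 at 2.21 Å (bond order 0.13), H7-N4 at 1.57 Å (0.10), C7-H7 at 1.12 Å (0.70), N4-C1 at 1.55 Å (0.88).

Where does the transition state lie? The transition state lies at 35% of the stretch of the path in which the bonds change. How high is that top? The calculation gives a barrier in electronic energy above the complex of the two partners at B3LYP-D3(BJ)/def2-SVP in the gas phase that comes to 79.6 kcal/mol. Beside it stands a barrier in electronic energy above the complex of the two partners at ωB97M-V/def2-TZVP//B3LYP-D3(BJ)/def2-SVP in the gas phase that comes to 81.9 kcal/mol. Concerning the height, the blind forecast of 68.0 kcal/mol for the barrier in electronic energy above the complex of the two partners at B3LYP-D3(BJ)/def2-SVP in the gas phase was 11.6 kcal/mol too low. The blind forecast that the transition state would be central holds: judged by how far the bond changes have come, the transition state is central. Stay at the transition state a moment and set the ring bonds against one another. At the transition state, C7-C1 is less advanced than C7-H7, and at the transition state, N4-C1 and C7-C1 are about equally far along.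

Now the question of timing. Do the bonds change one after the other, or in company? Begin with the two bonds that hold H7. Along the path C7-H7 and H7-N4 change together. You can put figures on that pair: C7-H7 is half changed at 31% of the stretch of the path in which the bonds change, and H7-N4 is half changed at 34% of that stretch. Turn then to the new bond at C7. C7-C1 is half changed at 38% of that stretch. The blind forecast that C7-H7 would change before C7-C1 along the path has the numbers leaning in its favour: they put C7-H7 ahead, though not by enough on every measure for a firm call. The remaining ring bond is N4-C1. N4-C1 is half changed at 51% of the stretch of the path in which the bonds change. As to the shape of the path, the blind forecast that the path would run in two stages does not hold: along the path the bonds change in one stage.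

What do the four bonds look like at the close of the stretch? At 100% of the stretch of the path in which the bonds change the electronic energy at B3LYP-D3(BJ)/def2-SVP in the gas phase is 26.1 kcal/mol above the complex of the two partners, with C7-C1 at 1.54 Å (bond order 0.95), H7-N4 at 1.02 Å (0.92), C7-H7 at 2.96 Å (0.00), N4-C1 at 2.13 Å (0.25). The point at 100% of that stretch is not the path's end: its energy stands 7.5 kcal/mol above the minimum at the product end of the path. For the step as a whole the calculation returns an 18.6 kcal/mol reaction energy in electronic energy between the minima at the two ends of the path at B3LYP-D3(BJ)/def2-SVP in the gas phase. At this level and between these minima, the step is more uphill than the roughly neutral balance that the forecaster expected.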